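Start with the groups on the reacting atoms, as you can read them from the drawing: `Clc1ccc(/[CH:3]=[S+:1]/[O-:6])cc1.Cl[C:7]#[CH:5]>>Clc1ccc([C@H:3]2[S:1][O:6][CH:5]=[C:7]2Cl)cc1`. As drawn, from left to right, this step is a 1,3-dipolar cycloaddition of a sulfine (a thiocarbonyl oxide) to an alkyne.

What sits on C3? You find one hydrogen and a phenyl ring that carries a chlorine para to C3, and C3 is doubly bonded to S1. S1 bears a positive formal charge and holds O6, which bears a negative formal charge, so C3, S1 and O6 form a chain of three atoms. And the other partner? The alkyne has two carbons joined by a triple bond: C7 bears the chlorine and C5 bears a hydrogen.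

Which end of the alkyne meets which end of the sulfine? Read the labels in the product. C7, the carbon with the chlorine, is tied to C3, and C5, the carbon with the hydrogen, is tied to O6. So the new bond C3-C7 joins two carbons, and the new bond O6-C5 joins the oxygen to the alkyne carbon that bears hydrogen. What becomes of the multiple bonds? C3-S1 drops to a single bond, and C7-C5 drops to a double bond. S1 keeps its link to O6, and both formal charges are gone.

What is new in the product is a five-membered ring of C3, S1, O6, C5 and C7, with sulfur and oxygen as neighbours. C3 now bears its hydrogen, the aryl ring, S1 and C7, and it is a stereocentre. The chlorine stays on C7, now a ring carbon of the double bond.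

Electronic energies in the gas phase, barriers from the separated molecules; both levels on geometries from B3LYP-D3(BJ)/def2-SVP. At M06-2X/def2-TZVP this step's barrier is 20.9 kcal/mol, at ωB97M-V/def2-TZVP 19.7 kcal/mol: a move by -1.2 kcal/mol. Over 511 steps of the class, computed alike, that change has a median of -0.5 kcal/mol; its middle eight tenths run from -1.1 kcal/mol to +0.2 kcal/mol: this step lies under the lower end of that span. A small median move, -0.5 kcal/mol: on a next step of this class computed alike allow for 0.7 kcal/mol around the barrier at M06-2X/def2-TZVP with the median added: so near the sum came to the barrier at ωB97M-V/def2-TZVP in eight of ten or more of these steps. For this step the sum is 20.4 kcal/mol and the barrier at ωB97M-V/def2-TZVP 19.7 kcal/mol: 0.7 kcal/mol apart, within the allowance.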